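`N#C[C:1]1=[CH:3][CH:5]=[CH:4]CC1.O=[N+]([O-])[C:7]#[C:9]C(F)(F)F`

The ring in which the bonds change runs, at the saddle point, through six atoms, C1, C3, C5, C4, C9 and C7, in the reaction `N#C[C:1]1=[CH:3][CH:5]=[CH:4]CC1.O=[N+]([O-])[C:7]#[C:9]C(F)(F)F>>N#C[C@:1]12CC[C@H:4]([CH:5]=[CH:3]1)[C:9](C(F)(F)F)=[C:7]2[N+](=O)[O-]`. As drawn, from left to right, this step is a Diels-Alder reaction with an alkyne as the dienophile.

What do the structures say about the bonds? The left-hand carbocycle has six ring atoms and carries a cyano group on C1. Its double bonds are drawn at C1-C3 and C5-C4, with C3-C5 single between them. In the other molecule, C7 bears the nitro group and C9 the trifluoromethyl group, and the two are joined by a triple bond. On the right, C7 is joined to C1 and C9 to C4, so two bonds form, C1-C7 and C4-C9. C3-C5 rises to a double bond, while C1-C3 and C5-C4 each drop to a single bond. C7-C9 is drawn triple on the left and double on the right. Three bridges now link C1 and C4: the C3-C5 unit, the C7-C9 unit and the two methylene carbons of the old ring.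

Where do the energies come from? The saddle point and the minima on both sides were optimised at B3LYP-D3(BJ)/def2-SVP, and every other level here is a single point on those geometries. What follows is electronic energy at B3LYP-D3(BJ)/def2-SVP in the gas phase wherever nothing else is named, with each barrier counted from the separated molecules.

How far does the barrier shift at B3LYP-D3(BJ)/def2-TZVP? Going from B3LYP-D3(BJ)/def2-SVP to B3LYP-D3(BJ)/def2-TZVP//B3LYP-D3(BJ)/def2-SVP, in electronic energy in the gas phase, raises the barrier, counted from the separated molecules, by 4.1 kcal/mol.

And at ωB97X-D/def2-SVP? Going from B3LYP-D3(BJ)/def2-SVP to ωB97X-D/def2-SVP//B3LYP-D3(BJ)/def2-SVP, in electronic energy in the gas phase, raises the barrier, counted from the separated molecules, by 5.6 kcal/mol.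

With both shifts settled, how high is the barrier itself at each of the three levels? The barrier in electronic energy above the separated molecules in the gas phase, always with the saddle point and the minima on both sides as optimised at B3LYP-D3(BJ)/def2-SVP, comes to 4.1 kcal/mol at B3LYP-D3(BJ)/def2-SVP, 8.2 kcal/mol at B3LYP-D3(BJ)/def2-TZVP and 9.7 kcal/mol at ωB97X-D/def2-SVP.

How much energy separates the two sides of the reaction? The calculation gives a reaction energy of -63.6 kcal/mol between the separate, relaxed molecules of the two sides, in electronic energy at B3LYP-D3(BJ)/def2-SVP in the gas phase. One single point on those geometries gives a reaction energy of -55.1 kcal/mol between the separate, relaxed molecules of the two sides, in electronic energy at B3LYP-D3(BJ)/def2-TZVP//B3LYP-D3(BJ)/def2-SVP in the gas phase. The remaining single point gives a reaction energy of -70.2 kcal/mol between the separate, relaxed molecules of the two sides, in electronic energy at ωB97X-D/def2-SVP//B3LYP-D3(BJ)/def2-SVP in the gas phase. Outside that comparison, ωB97M-V/def2-TZVP, which benchmarks usually find more accurate, gives this step a barrier of 11.3 kcal/mol and a reaction energy of -66.4 kcal/mol on the same geometries.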